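`CC(=O)O/[CH:8]=[CH:2]/[CH2:7][O:6][C:9](C(F)(F)F)=[NH:1]`

A: The acetoxy group stands on C8, one end of the alkene C8-C2. The trifluoromethyl group stands on C9, which is joined to O6 and double-bonded to N1, and N1 carries one hydrogen. C7 is a methylene carbon between C2 and O6.

B: Write the step out.

A: The drawing is `CC(=O)O/[CH:8]=[CH:2]/[CH2:7][O:6][C:9](C(F)(F)F)=[NH:1]>>CC(=O)O[C@H:8]([CH:2]=[CH2:7])[NH:1][C:9](C(F)(F)F)=[O:6]`. The step drawn here, read from left to right, is a [3,3]-sigmatropic rearrangement of an allylic imidate to an amide (the Overman type).

B: Which bonds must change?

A: N1-C8 forms and O6-C7 breaks. C9-O6 rises to a double bond, and N1-C9 drops to a single bond. C7-C2 rises to a double bond, and C2-C8 drops to a single bond.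

B: What would one expect from the structures alone?

A: The forecaster reasoned that the changes would run through one transition state with no intermediate. The forecaster argued that the trifluoromethyl group would weaken O6-C7 and let it lengthen early. It reasoned that the acetoxy group would donate into the alkene and stabilise positive character developing at C8. The forecaster concluded that O6-C7 would change earlier than N1-C8.

B: And the position of the transition state, and its height?

A: The forecaster judged that the transition state would lie roughly midway between reactant and product. It reasoned from the weakened O6-C7 and the nucleophilic imidate nitrogen to a figure for the barrier.

B: Then on to the path. What are the terms?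

A: The setting, unless another is named: electronic energy, B3LYP-D3(BJ)/def2-SVP, the gas phase, with a barrier measured from the minimum at the reactant end of the path. By bond order is meant the Wiberg bond order in the IAO basis, by charge the IAO charge.

B: Where do O6-C7 and N1-C8 stand on the climb?

A: 27% of the way along the stretch of the path in which the bonds change, the electronic energy at B3LYP-D3(BJ)/def2-SVP in the gas phase lies 26.4 kcal/mol above the minimum at the reactant end of the path; N1-C8 measures 2.34 Å (bond order 0.15), O6-C7 measures 1.86 Å (0.53).

B: Where does the transition state lie?

A: The transition state lies at 41% of the stretch of the path in which the bonds change. The blind forecast that the transition state would be central holds: judged by how far the bond changes have come at the transition state, 45% on average (under 40% early, over 60% late), the transition state is central; the per cent of the stretch says where it lies on the way, which is another measure.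

B: Do N1-C8 and O6-C7 change together or one after the other?

A: O6-C7 is half changed at 33% of the stretch of the path in which the bonds change, and N1-C8 is half changed at 59% of that stretch. The blind forecast that O6-C7 would change before N1-C8 along the path holds: along the path N1-C8 lags behind O6-C7. As to the stages, the forecast that the path would run in one stage holds: the path has a single stage.

B: How high is the climb?

A: The calculation comes to a 32.9 kcal/mol barrier above the minimum at the reactant end of the path, in electronic energy at ωB97M-V/def2-TZVP//B3LYP-D3(BJ)/def2-SVP in the gas phase. The path itself carries a 28.4 kcal/mol barrier above the minimum at the reactant end of the path, in electronic energy at B3LYP-D3(BJ)/def2-SVP in the gas phase. The blind forecast of 24.0 kcal/mol for the barrier in electronic energy above the minimum at the reactant end of the path at B3LYP-D3(BJ)/def2-SVP in the gas phase was 4.4 kcal/mol too low.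

B: Where do N1-C8 and O6-C7 stand beyond the barrier?

A: 96% of the way along the stretch of the path in which the bonds change, the electronic energy at B3LYP-D3(BJ)/def2-SVP in the gas phase lies 4.2 kcal/mol above the minimum at the reactant end of the path; N1-C8 measures 1.56 Å (bond order 0.89), O6-C7 measures 2.48 Å (0.03). At 96% of that stretch the path is not yet at its end: the energy there lies 22.2 kcal/mol above the minimum at the product end of the path. The calculation finds a reaction energy that comes to -18.0 kcal/mol between the minima at the two ends of the path, in electronic energy at B3LYP-D3(BJ)/def2-SVP in the gas phase.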